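`O=[C:5]1[CH:7]=[CH:9][C@@:4]1(F)c1ccco1`

Start with C4, and find it on the drawing yourself. It carries a fluorine atom and a furan ring, and it belongs to a ring of four atoms, bonded to C5 and to C9. C5 is the carbonyl carbon, with its oxygen. C7 and C9 each carry one hydrogen and share the double bond of the ring. So the fluorine and the furan ring stand together on one end of the bond that is about to go. Here is the reaction: `O=[C:5]1[CH:7]=[CH:9][C@@:4]1(F)c1ccco1>>O=[C:5]=[CH:7]/[CH:9]=[C:4](\F)c1ccco1`.

The step drawn here, read from left to right, is an electrocyclic ring opening of a cyclobutenone to a vinylketene.

What changes, bond by bond? C5-C4 breaks, and the ring is open. C5-C7 rises to a double bond, C9-C4 rises to a double bond, and C7-C9 drops to a single bond. On the right you see C4 still holding its fluorine and its furan ring.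

Now two questions stay open for you. How high is the barrier to this opening? And does that number stay put when you change the level of theory? The saddle point and the minima on both sides were optimised at B3LYP-D3(BJ)/def2-SVP, and every other level is a single point on those geometries.

Energies are given in electronic energy at B3LYP-D3(BJ)/def2-SVP in the gas phase, unless something else is named, and a barrier is counted from the minimum at the reactant end of the path.

So how high is it? At the geometry's own level, the calculation has a barrier in electronic energy above the minimum at the reactant end of the path at B3LYP-D3(BJ)/def2-SVP in the gas phase that comes to 26.5 kcal/mol. The step as a whole comes with a -14.9 kcal/mol reaction energy in electronic energy between the minima at the two ends of the path at B3LYP-D3(BJ)/def2-SVP in the gas phase.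

Now change the basis set alone. On those geometries you get a barrier in electronic energy above the minimum at the reactant end of the path at B3LYP-D3(BJ)/def2-TZVP//B3LYP-D3(BJ)/def2-SVP in the gas phase that comes to 25.7 kcal/mol. The two ends of the path are separated by a -15.2 kcal/mol reaction energy in electronic energy between the minima at the two ends of the path at B3LYP-D3(BJ)/def2-TZVP//B3LYP-D3(BJ)/def2-SVP in the gas phase. Going from B3LYP-D3(BJ)/def2-SVP to B3LYP-D3(BJ)/def2-TZVP//B3LYP-D3(BJ)/def2-SVP, in electronic energy in the gas phase, moves the barrier, counted from the minimum at the reactant end of the path, by 0.9 kcal/mol, which counts as about the same.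

And with another functional on the basis set of the geometry's level? Here the saddle point stands at a barrier in electronic energy above the minimum at the reactant end of the path at ωB97X-D/def2-SVP//B3LYP-D3(BJ)/def2-SVP in the gas phase that comes to 33.1 kcal/mol. For the whole step you read a -9.2 kcal/mol reaction energy in electronic energy between the minima at the two ends of the path at ωB97X-D/def2-SVP//B3LYP-D3(BJ)/def2-SVP in the gas phase. Going from B3LYP-D3(BJ)/def2-SVP to ωB97X-D/def2-SVP//B3LYP-D3(BJ)/def2-SVP, in electronic energy in the gas phase, raises the barrier, counted from the minimum at the reactant end of the path, by 6.6 kcal/mol.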